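Which groups sit on the reacting atoms? The reaction as drawn gives them: `COC[C:7](C)=[O+:3][BH-:9](C)C>>COC[C@H:7](C)[O:3][B:9](C)C`. The step drawn here, read from left to right, is a hydride shift from boron to carbon in the Lewis adduct of a borane and a carbonyl compound.

What is the reactant? C7 carries a methyl group and a methoxymethyl group and is doubly bonded to O3. O3 bears a formal positive charge and is joined to B9, which bears a formal negative charge, two methyl groups and H9.

Which bonds change? H9-C7 forms, B9-H9 breaks, and C7-O3 drops to a single bond.

What is the product? It carries no formal charges. C7 has four different substituents and is drawn as a stereocentre with a defined configuration. O3 links C7 to B9, and B9 has three neighbours.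

Nothing was optimised in a solvent model: the gas-phase geometries are kept, and the energy in such a model is computed on them as they are; one level serves throughout, B3LYP-D3(BJ)/def2-SVP, and the energies are electronic; each barrier stands above the reactant at its lowest located minimum. For this step the calculation gives a barrier of 14.9 kcal/mol in a conductor-like polarizable continuum model of acetonitrile and of 15.6 kcal/mol in the SMD (solvation model based on density) continuum model of acetonitrile; the shift with the change of model is +0.7 kcal/mol. In the class as counted, 257 steps, the median shift of the barrier is +0.6 kcal/mol; eight of ten lie between +0.3 kcal/mol and +0.8 kcal/mol; this step is one of the counted; it lies within that span. When a further step of the class is taken up, the barrier in the conductor-like model of acetonitrile plus 0.6 kcal/mol serves as the estimate of the one in the SMD model of acetonitrile; the margin that goes with the estimate is 0.3 kcal/mol, the span's greatest distance from the median; such a margin leaves each model's own error aside. On the present step 14.9 kcal/mol plus 0.6 kcal/mol comes out at 15.5 kcal/mol, and the calculation in the SMD model of acetonitrile has 15.6 kcal/mol; the gap, 0.1 kcal/mol, lies inside the margin; without the 0.6 kcal/mol of the rule the gap is 0.7 kcal/mol.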